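`CC(C)(O)[CH2:4][CH2:3][C:2](C)=O`

Read the drawn ketone from the carbonyl end. C2 carries the carbonyl oxygen and a methyl group. C3 is a plain methylene next to C2, and C4 is a second methylene next to C3. C4 holds the hydrogen H4 and is joined to a tertiary alcohol carbon that bears two methyl groups and the hydroxyl group. So the chain has a ketone at one end and a tertiary alcohol at the other, with two methylenes between them.

The reaction as drawn is `CC(C)(O)[CH2:4][CH2:3][C:2](C)=O>>C[CH:2]=O.CC(C)(O)[CH:4]=[CH2:3]`. One molecule goes in and two come out: the carbonyl end leaves as the aldehyde `CC=O`, and the rest stays behind as the alkene `C=CC(C)(C)O`.

The bookkeeping is short. The C3-C2 bond breaks and the C4-H4 bond breaks. The new C2-H4 bond forms, and C4-C3 rises to a double bond. That makes two bonds that break and one that forms. H4 has to move from C4 across to C2, and C3 stands between those two carbons. The reacting atoms C2, C3, C4 and H4 form a ring of four atoms at the transition state.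

From the structures alone, what should this cost and how should it run? The forecaster reasoned that a four-centre shift of this kind would lack a good orbital match and would be very costly. It reasoned that the alcohol carbon on C4 would help a little, yet it judged that the barrier could not leave the range of forbidden four-centre fragmentations. The forecaster expected the loss of C4-H4 to run ahead of the formation of C2-H4. It reasoned that the stretching of the C3-C2 bond would drive the hydrogen across. The forecaster concluded that the transition state would be central, and that the whole event would pass in a single stage with no intermediate.

Now the path itself, taken from the ketone end. Energies are given in electronic energy at B3LYP-D3(BJ)/def2-SVP in the gas phase, unless something else is named, and a barrier is counted from the minimum at the reactant end of the path. The bond orders are of Wiberg's kind, in the IAO basis. The three bonds to watch are C2-H4, C4-H4 and C3-C2, and the atom to keep an eye on is H4, caught between C4 and C2. At 2% of the stretch of the path in which the bonds change the electronic energy at B3LYP-D3(BJ)/def2-SVP in the gas phase is 23.8 kcal/mol above the minimum at the reactant end of the path, with C2-H4 at 1.89 Å (bond order 0.04), C4-H4 at 1.11 Å (0.88), C3-C2 at 1.56 Å (0.94).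

Next, look at the same atoms where the energy tops out. Where on the path is that? The transition state comes at 49% of the stretch of the path in which the bonds change. What do H4 and the carbon chain look like there? At 49% of the stretch of the path in which the bonds change the electronic energy at B3LYP-D3(BJ)/def2-SVP in the gas phase is 80.2 kcal/mol above the minimum at the reactant end of the path, with C2-H4 at 1.24 Å (bond order 0.61), C4-H4 at 1.63 Å (0.22), C3-C2 at 1.81 Å (0.60). The point at 49% of that stretch is not the path's end: its energy stands 53.7 kcal/mol above the minimum at the product end of the path. The step comes with a 26.5 kcal/mol reaction energy in electronic energy between the minima at the two ends of the path at B3LYP-D3(BJ)/def2-SVP in the gas phase.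

How high is the climb? The climb comes out as a barrier in electronic energy above the minimum at the reactant end of the path at B3LYP-D3(BJ)/def2-SVP in the gas phase that comes to 80.2 kcal/mol. Beside it stands a barrier in electronic energy above the minimum at the reactant end of the path at ωB97M-V/def2-TZVP//B3LYP-D3(BJ)/def2-SVP in the gas phase that comes to 82.4 kcal/mol. On that height: the blind forecast of 76.0 kcal/mol for the barrier in electronic energy above the minimum at the reactant end of the path at B3LYP-D3(BJ)/def2-SVP in the gas phase was 4.2 kcal/mol too low.

Do the bonds change in one go or one after the other? Each bond has its own mark on the path, so take them in turn. Start with the two bonds at H4. C4-H4 reaches half of its change at 39% of the stretch of the path in which the bonds change, and C2-H4 reaches half of its change at 42% of that stretch. The carbon-carbon bond that breaks supplies the third mark. C3-C2 reaches half of its change at 56% of that stretch. The same bonds can also be set side by side at the saddle point. At the transition state, C2-H4 is further along than C3-C2, and at the transition state, C3-C2 is less advanced than C4-H4. The blind forecast that C4-H4 would change before C2-H4 along the path stays open: the calculation does not settle it. As for where the saddle point lies, the forecast that the transition state would be central does not hold: judged by how far the bond changes have come, the transition state is late. For the form of the path, the forecast that the path would run in one stage holds: the path runs in one stage.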